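`CC[c:5]1o[cH:3][cH:1][cH:2]1.N#Cc1cccc([CH:7]=[O:9])c1`

The ethyl group sits on C5, right beside the ring oxygen. C3, the other carbon next to that oxygen, carries only a hydrogen, and C1 and C2 complete the five-membered ring. In the other partner C7 is the aldehyde carbon, doubly bonded to O9 and attached to a benzene ring with a cyano group in the meta position.

The step as drawn: `CC[c:5]1o[cH:3][cH:1][cH:2]1.N#Cc1cccc([CH:7]=[O:9])c1>>CC[C@@:5]12O[C@@H:3]([CH:1]=[CH:2]1)[O:9][C@H:7]2c1cccc(C#N)c1`

As drawn, from left to right, this step is a hetero-Diels-Alder reaction of a diene with a heterodienophile.

Two bonds form: C5-C7 is one new bond, C3-O9 the other. C5-C2 drops to a single bond, C1-C3 drops to a single bond, C7-O9 drops to a single bond, and C2-C1 rises to a double bond. Reading the product off the drawing, the old ring oxygen now bridges C5 and C3, and O9 with C7 makes a second bridge between the same two carbons. The ethyl group stays on C5, and the benzene ring stays on C7. C5, C3 and C7 are all drawn as stereocentres.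

The geometries come from B3LYP-D3(BJ)/def2-SVP: the saddle point and the minima on both sides were optimised there, and every other level in these notes is a single point on those geometries. At the saddle point the reacting atoms form a ring of six atoms, and its shape is endo. Open questions for later me: how high is the barrier at each level, what reaction energy goes with each, and how far does each single point stand from the reference?

The setting, unless another is named: electronic energy, B3LYP-D3(BJ)/def2-SVP, the gas phase, with a barrier measured from the separated molecules.

Reference first: the optimisation level itself has a barrier that comes to 21.4 kcal/mol above the separated molecules, in electronic energy at B3LYP-D3(BJ)/def2-SVP in the gas phase. With the basis set kept and the functional swapped, the calculation has a barrier that comes to 17.0 kcal/mol above the separated molecules, in electronic energy at PBE0-D3(BJ)/def2-SVP//B3LYP-D3(BJ)/def2-SVP in the gas phase. Of the two single points with the other basis set, one yields a barrier that comes to 21.7 kcal/mol above the separated molecules, in electronic energy at M06-2X/6-311+G(d,p)//B3LYP-D3(BJ)/def2-SVP in the gas phase. The second of that pair comes out with a barrier that comes to 23.2 kcal/mol above the separated molecules, in electronic energy at ωB97X-D/6-311+G(d,p)//B3LYP-D3(BJ)/def2-SVP in the gas phase.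

Now the far end of the path, in the same order of levels. The reference comes with a 6.5 kcal/mol reaction energy between the separate, relaxed molecules of the two sides, in electronic energy at B3LYP-D3(BJ)/def2-SVP in the gas phase. Its partner on the same basis set has a -1.4 kcal/mol reaction energy between the separate, relaxed molecules of the two sides, in electronic energy at PBE0-D3(BJ)/def2-SVP//B3LYP-D3(BJ)/def2-SVP in the gas phase. The other pair opens with a 1.8 kcal/mol reaction energy between the separate, relaxed molecules of the two sides, in electronic energy at M06-2X/6-311+G(d,p)//B3LYP-D3(BJ)/def2-SVP in the gas phase. Closing that pair, the calculation has a 3.6 kcal/mol reaction energy between the separate, relaxed molecules of the two sides, in electronic energy at ωB97X-D/6-311+G(d,p)//B3LYP-D3(BJ)/def2-SVP in the gas phase.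

Back to the barrier, and to the gap between each single point and the reference. Taking the same order again, set against B3LYP-D3(BJ)/def2-SVP, PBE0-D3(BJ)/def2-SVP//B3LYP-D3(BJ)/def2-SVP lowers the barrier, counted from the separated molecules, by 4.4 kcal/mol; both barriers are in electronic energy in the gas phase. For the next one, set against B3LYP-D3(BJ)/def2-SVP, M06-2X/6-311+G(d,p)//B3LYP-D3(BJ)/def2-SVP moves the barrier, counted from the separated molecules, by 0.3 kcal/mol: the two values count as about the same; both barriers are in electronic energy in the gas phase. And for the final one, set against B3LYP-D3(BJ)/def2-SVP, ωB97X-D/6-311+G(d,p)//B3LYP-D3(BJ)/def2-SVP raises the barrier, counted from the separated molecules, by 1.8 kcal/mol; both barriers are in electronic energy in the gas phase.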